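`CC(=O)OC[C@@:3]1([N+:5](C)(C)[O-:1])CC[CH2:4]1`

H4-O1 has to form, H4-C4 has to break and C3-N5 has to break: that is what I read from `CC(=O)OC[C@@:3]1([N+:5](C)(C)[O-:1])CC[CH2:4]1>>CC(=O)OC[C:3]1=[CH:4]CC1.C[N:5](C)[OH:1]`. I take the left side atom by atom. The ring has four carbons: C3, C4 and two methylene carbons. C3 holds the nitrogen N5 and a methylene arm that ends in the ester group. C3 bears no hydrogen on either side of the arrow. N5 bears two methyl groups and O1. N5 has a formal plus charge and O1 a formal minus charge. C4 is the ring neighbour of C3 and holds H4 and one further hydrogen. So the atoms run O1, N5, C3, C4, H4 along one chain of bonds. Now the right side. The ring still has four carbons, and C4-C3 rises to a double bond. C4 keeps its further hydrogen. The ester arm stays on C3, and none of the bonds of the ester group changes as drawn. The second product keeps N5 bonded to O1 and to its two methyl groups, with the former H4 on O1. Both N5 and O1 are formally neutral there.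

As drawn, from left to right, this step is a Cope elimination.

The drawing gives me atoms and bonds, and I now need energies. So I fix my terms. Here the level is B3LYP-D3(BJ)/def2-SVP in the gas phase, energies are told in electronic energy and a barrier is measured from the minimum at the reactant end of the path, save where something else is named. The charges are IAO charges and the bond orders are of Wiberg's kind, in the IAO basis.

I go along the path from the reactant end. Along the path the bonds change in one stage. I look at H4, O1 and C4, and at the C3-N5 distance. The point at 3% of the stretch of the path in which the bonds change has an electronic energy at B3LYP-D3(BJ)/def2-SVP in the gas phase of 9.0 kcal/mol above the minimum at the reactant end of the path, with 1.96 Å for H4-O1 (bond order 0.05), 1.10 Å for H4-C4 (0.88), 1.70 Å for C3-N5 (0.76). H4 is the atom I follow from here, with N5 beside it.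

Where does the transition state lie? Early or late is judged here by the bond orders: on average the three forming and breaking bonds have come 52% of their way at the transition state (early under 40%, late over 60%), which makes it central; the place on the way, in per cent of the stretch, is a second measure. And on the stretch itself? 52% of the stretch of the path in which the bonds change lies before the transition state. How high is the path there? The calculation gives a barrier of 21.4 kcal/mol at B3LYP-D3(BJ)/def2-SVP in the gas phase, in electronic energy, above the minimum at the reactant end of the path. Beside it stands a barrier of 31.3 kcal/mol at ωB97M-V/def2-TZVP//B3LYP-D3(BJ)/def2-SVP in the gas phase, in electronic energy, above the minimum at the reactant end of the path.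

Past that barrier I return to H4, O1, C4 and N5. The point at 98% of the stretch of the path in which the bonds change has an electronic energy at B3LYP-D3(BJ)/def2-SVP in the gas phase of 8.1 kcal/mol above the minimum at the reactant end of the path, with 0.99 Å for H4-O1 (bond order 0.80), 1.95 Å for H4-C4 (0.06), 2.57 Å for C3-N5 (0.06). The point at 98% of that stretch is not the path's end: its energy stands 7.3 kcal/mol above the minimum at the product end of the path. The whole step comes out with a 0.8 kcal/mol reaction energy at B3LYP-D3(BJ)/def2-SVP in the gas phase, in electronic energy, between the minima at the two ends of the path.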